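The cyclobutyl member: `C/[N:2]=[CH:6]/[C:5](C1CCC1)=[C:8](C)[CH3:3]>>C[NH:2]/[CH:6]=[C:5](/C1CCC1)[C:8](C)=[CH2:3]`. The acetoxy member: `CC(=O)O[C:5](/[CH:6]=[N:2]/C)=[C:8](C)[CH3:3]>>CC(=O)O/[C:5](=[CH:6]/[NH:2]C)[C:8](C)=[CH2:3]`.

The pair shown is made of two reactions of a single class: from left to right as drawn, a [1,5] sigmatropic shift of hydrogen from a methyl group, cis to the imine carbon and facing the lone pair of nitrogen, to the nitrogen of a 1-azadiene, giving a dienamine each time.

Both reactions share one five-atom chain, N2, C6, C5, C8, C3, and one hydrogen, H3. On the left-hand side of each reaction stands an imine: N2 has a double bond to C6, C6 is joined to C5, and C5 has a double bond to C8, which bears two methyl groups, one of them C3 with H3 on it. On the right-hand side stands the dienamine, with N2 as an amine nitrogen carrying the former H3 and C3 as a terminal methylene carbon. The right-hand side has the new H3-N2 bond, and H3-C3 is lost. C3-C8 rises to a double bond, C5-C6 rises to a double bond, C8-C5 drops to a single bond and C6-N2 drops to a single bond. The one group that is changed stands on C5, on both sides of the reaction: the cyclobutyl member has a four-membered carbon ring joined to C5 through a ring carbon, and the acetoxy member has an acetoxy group joined to C5 through its single-bonded oxygen. C5 is itself an atom whose bonds change. C6 stands between C5 and N2, and C8 stands between C5 and C3.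

Both reaction energies are defined alike: the difference between the reactant and the product, each at its lowest located minimum, with the left-hand side subtracted; two reaction energies within 1.0 kcal/mol of each other are too close to call; otherwise the more negative one is named as the lower; the structures of reactants and products were optimised once, at B3LYP-D3(BJ)/def2-SVP, and both levels use them; neither the kind of energy nor the medium changes: each number is an electronic reaction energy in the gas phase. The cyclobutyl member's reaction energy at B3LYP-D3(BJ)/def2-SVP amounts to 1.5 kcal/mol, the acetoxy member's to 5.0 kcal/mol: the cyclobutyl member is lower in reaction energy by 3.5 kcal/mol. Taken at B3LYP-D3(BJ)/def2-TZVP, the reaction energy is 1.4 kcal/mol in the cyclobutyl member's case and 4.8 kcal/mol in the acetoxy member's; the two differ by 3.4 kcal/mol, with the cyclobutyl member the lower. Subtracting the cyclobutyl member's reaction energy from the acetoxy member's gives the energy of a formal exchange: the acetoxy member's reaction forwards, the cyclobutyl member's backwards. The step from B3LYP-D3(BJ)/def2-SVP to B3LYP-D3(BJ)/def2-TZVP changes the reaction energy of the cyclobutyl member by -0.1 kcal/mol and that of the acetoxy member by -0.2 kcal/mol; with its sign, the difference is +3.5 kcal/mol before and +3.4 kcal/mol after the change, 0.1 kcal/mol apart. Within the class (57 counted pairs from 46 reactions), the median shift of a reaction energy is 0.3 kcal/mol in size, the median change of a difference 0.2 kcal/mol; eight in ten differences change by 0.8 kcal/mol or less; a lower member can be named at B3LYP-D3(BJ)/def2-SVP in 50 pairs: at B3LYP-D3(BJ)/def2-TZVP the same member is lower in 46, the other in none, and the call is too close in 4; this pair is part of that count. Given a further pair from this class, take the difference as it stands at B3LYP-D3(BJ)/def2-SVP and use that value at B3LYP-D3(BJ)/def2-TZVP: eight pairs out of ten stay within 0.8 kcal/mol; the lower member stays the lower in 46 of 50 pairs that can be ranked; one reaction energy alone shifts by 0.3 kcal/mol in the median, more than the 0.2 kcal/mol of a difference but short of double; agreement between the two settings is counted; the accuracy of either level is a separate matter. This pair's own difference changes by 0.1 kcal/mol between the two settings, within the rule's 0.8 kcal/mol; the cyclobutyl member stays the lower member, at B3LYP-D3(BJ)/def2-SVP and at B3LYP-D3(BJ)/def2-TZVP.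

How often such an estimate holds was counted on some computed cases of the class; for further cases it may hold less often.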